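In `C[C:1](=[O:9])[N:5](C)[Si:8](C)(C)C(F)F>>C/[C:1]([O:9][Si:8](C)(C)C(F)F)=[N:5]\C`, Si8-O9 forms. Si8-N5 breaks. As drawn, from left to right, this step is a 1,3-shift of a silyl group from nitrogen to oxygen.

What is the molecule on the left? It is an amide of acetic acid with silicon on its nitrogen. C1 carries a methyl group, a double bond to O9 and a single bond to N5. N5 has three partners: C1, a methyl group and Si8. Si8 has four partners: N5, two methyl groups and a difluoromethyl group. O9 is bonded to C1 alone.

What is the molecule on the right? It is a silyl imidate, an isomer of the molecule on the left. C1 carries its methyl group, a single bond to O9 and a double bond to N5. O9 has two partners, C1 and Si8. N5 has two partners, C1 and its methyl group. Across the new double bond, the methyl group on N5 is drawn on the same side as the methyl group on C1, opposite O9.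

What changes between these atoms? N5-C1 rises to a double bond and C1-O9 drops to a single bond. Neither side carries a formal charge. N5, C1 and O9 form the chain along which Si8 passes, from one end to the other.

All energies are electronic energies in the gas phase; reaction energies are differences between the reactant and the product, each at its lowest located minimum; the two levels differ in how the energy is computed, not in the structures: the geometries are those of B3LYP-D3(BJ)/def2-SVP.

For this step the calculation gives a reaction energy of 6.2 kcal/mol at B3LYP-D3(BJ)/def2-SVP and of 3.3 kcal/mol at ωB97M-V/def2-TZVP: a shift of -2.9 kcal/mol.

In this class, with 198 steps counted, the same change of level shifts the reaction energy by -1.7 kcal/mol in the median, by -2.9 kcal/mol to -1.3 kcal/mol in eight of ten; this step, one of those counted, lies at the lower end of that span.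

As to a further step of the class, its reaction energy at B3LYP-D3(BJ)/def2-SVP less 1.7 kcal/mol stands for the one at ωB97M-V/def2-TZVP, usually to within 1.2 kcal/mol, as far as that span reaches from the median; the margin tells how well the one level can stand in for the other in this class, not how accurate either is.

For this step the rule yields 6.2 kcal/mol less 1.7 kcal/mol, that is 4.5 kcal/mol, against 3.3 kcal/mol at ωB97M-V/def2-TZVP, a gap of 1.2 kcal/mol, inside the margin.

How often such an estimate holds was counted on some computed cases of the class; for further cases it may hold less often.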